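`C[Si](C)(C)C[C@@H:1]1[CH:7]=[CH:6][C:4]1=O`

C1 is the carbon to look at first: it carries one hydrogen and a trimethylsilylmethyl group, so the silicon with its three methyl groups is tied to C1 through one methylene. C1 is joined in the ring to C4, the carbonyl carbon, and to C7. C7 and C6 are the two ends of the ring double bond, each with one hydrogen, and C6 is joined to C4. The step on the page is `C[Si](C)(C)C[C@@H:1]1[CH:7]=[CH:6][C:4]1=O>>C[Si](C)(C)C/[CH:1]=[CH:7]\[CH:6]=[C:4]=O`. The step drawn here, read from left to right, is an electrocyclic ring opening of a cyclobutenone to a vinylketene.

Reading the two sides against each other, C4-C1 breaks. C4-C6 rises to a double bond and C7-C1 rises to a double bond, while C6-C7 drops to a single bond. The oxygen stays on C4, the trimethylsilylmethyl group stays on C1, and the drawn product has no ring left.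

The forecaster reasoned that the cleavage of one ring bond with the pi system shifting alongside would pass through one transition state. It concluded that the path would run in one stage. The forecaster reasoned that the silylmethyl group would rotate inward on this path to end cis to C6. The forecaster argued that this would forfeit the help of the carbon-silicon bond as a donor. Such a path should cost more than the opening of the plain ring without the group. The forecaster assumed that opening the ring and trading a ketone for a ketene would roughly cancel in energy, so the transition state should be central.

Now for the numbers: unless something else is named, an energy here is an electronic energy at B3LYP-D3(BJ)/def2-SVP in the gas phase, and a barrier is counted from the minimum at the reactant end of the path. Bond orders are Wiberg bond orders in the IAO basis.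

The bond to watch is C4-C1, and at 3% of the stretch of the path in which the bonds change the electronic energy at B3LYP-D3(BJ)/def2-SVP in the gas phase is 7.6 kcal/mol above the minimum at the reactant end of the path, with C4-C1 at 1.68 Å (bond order 0.85).

Where does the transition state lie? The transition state lies at 57% of the stretch of the path in which the bonds change. For C4-C1 itself, C4-C1 reaches half of its change at 51% of that stretch. The blind forecast that the transition state would be central holds: judged by how far the bond change has come at the transition state, 57% (under 40% early, over 60% late), the transition state is central; the per cent of the stretch says where it lies on the way, which is another measure.

How high is the climb to that point? The calculation gives a 32.2 kcal/mol barrier in electronic energy above the minimum at the reactant end of the path at ωB97M-V/def2-TZVP//B3LYP-D3(BJ)/def2-SVP in the gas phase. Beside it stands a 28.7 kcal/mol barrier in electronic energy above the minimum at the reactant end of the path at B3LYP-D3(BJ)/def2-SVP in the gas phase. The blind forecast of 30.0 kcal/mol for the barrier in electronic energy above the minimum at the reactant end of the path at B3LYP-D3(BJ)/def2-SVP in the gas phase was 1.3 kcal/mol too high, which counts as a hit.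

On the shape of the path, the blind forecast that the path would run in one stage holds: along the path the bonds change in one stage.

Back on C4-C1, at 94% of the stretch of the path in which the bonds change the electronic energy at B3LYP-D3(BJ)/def2-SVP in the gas phase is 17.0 kcal/mol above the minimum at the reactant end of the path, with C4-C1 at 2.40 Å (bond order 0.13). At 94% of that stretch the path is not yet at its end: the energy there lies 25.8 kcal/mol above the minimum at the product end of the path. The step as drawn comes to a reaction energy of -8.8 kcal/mol in electronic energy between the minima at the two ends of the path at B3LYP-D3(BJ)/def2-SVP in the gas phase. At this level the step is more downhill than the rough cancellation in energy that the forecaster assumed.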